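What does the step `C[C:2]([CH3:6])=[CH:9][C-:5](C)[N+:8]#[C:3]c1cccc(F)c1>>C[C:2](=[CH2:6])/[CH:9]=[C:5](C)\[N:8]=[CH:3]\c1cccc(F)c1` do to its bonds, and how high is its barrier? C6, which holds H6 in the reactant, is a methyl carbon on C2; C2 bears another methyl group and is double-bonded to C9. C3, the carbon that receives H6, is triple-bonded to N8 and bears a phenyl ring with a fluorine meta to C3.

As drawn, from left to right, this step is a [1,6] shift of hydrogen from a methyl group, cis to the dipole on the far carbon of the vinyl group, to the nitrile carbon of a C-vinyl nitrile ylide, giving a 2-azatriene.

The reactant `C[C:2]([CH3:6])=[CH:9][C-:5](C)[N+:8]#[C:3]c1cccc(F)c1` carries two formal charges, a positive one on N8 and a negative one on C5. C5 stands between C9 and N8 and bears a methyl group, and C9 bears one hydrogen. H6 passes from C6 to C3: the C6-H6 bond breaks and the C3-H6 bond forms. C6-C2 rises to a double bond, C2-C9 drops to a single bond, and C9-C5 rises to a double bond. The triple bond at N8 is drawn as a double bond in the product `[CH2:6]=[C:2](C)/[CH:9]=[C:5](C)\[N:8]=[CH:3]\c1cccc(F)c1`, which carries no formal charge. In that product C6 is a methylene end with two hydrogens, N8 links C5 to C3, and C3 carries the former H6 and the fluorinated phenyl ring. The chain from C6 through C2, C9, C5 and N8 to C3 has six atoms and three double bonds.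

The zero of every barrier is the reactant at its lowest located minimum; the geometries are those optimised in the gas phase, and a solvent model enters by single-point energies on them; barriers are told in electronic energy, at B3LYP-D3(BJ)/def2-SVP. For this step a barrier of 10.5 kcal/mol in the gas phase stands beside one of 11.3 kcal/mol in a conductor-like polarizable continuum model of toluene; that makes a shift of +0.8 kcal/mol. Taking the 166 counted steps of the class together, the median of the shifts is +0.6 kcal/mol, and +0.4 kcal/mol to +0.8 kcal/mol is the span of eight in ten; this step does not belong to those counted and lies at the upper edge of that span. As for a further step of this class, its barrier in the gas phase plus 0.6 kcal/mol stands for the one in the conductor-like model of toluene, in most cases within 0.2 kcal/mol, the farthest that the span runs from its median; the margin is as wide as the shift scatters in the class and says nothing of a model's accuracy. On the present step 10.5 kcal/mol plus 0.6 kcal/mol comes out at 11.1 kcal/mol; computed in the conductor-like model of toluene, the barrier is 11.3 kcal/mol; the gap, 0.2 kcal/mol, lies inside the margin; without the 0.6 kcal/mol of the rule the gap is 0.8 kcal/mol.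

How often such an estimate holds was counted on some computed cases of the class; for further cases it may hold less often.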